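`[N-:2]=[N+:5]=[O:1].CN(C)C(=O)[C:6](C)=[CH2:8]`

In the alkene, C6 carries a methyl group and a dimethylamide group, the latter attached through its carbonyl carbon, while C8, the other carbon of the double bond, is a methylene end: `[N-:2]=[N+:5]=[O:1].CN(C)C(=O)[C:6](C)=[CH2:8]>>CN(C)C(=O)[C@:6]1(C)[O:1][N:5]=[N:2][CH2:8]1`. As drawn, from left to right, this step is a 1,3-dipolar cycloaddition of nitrous oxide to an alkene. Nitrous oxide is an open chain of three atoms, with N5 in the middle and O1 and N2 at its ends. It is drawn with double bonds from N5 to each neighbour, a positive formal charge on N5 and a negative formal charge on N2. The second reactant is the dimethylamide of methacrylic acid. The product is one uncharged molecule containing a five-membered ring, which runs through O1, N5, N2, C8 and C6 and closes back to O1. Two bonds are new on the product side: O1-C6 forms at the substituted alkene carbon, and N2-C8 forms at the methylene end. No drawn connection is lost outright; O1-N5 drops to a single bond, and C6-C8 drops to a single bond. In the ring, the two nitrogens are joined by a double bond. C6 now bears four different groups, namely the methyl group, the amide carbonyl carbon, O1 and C8, and it is a stereocentre drawn in one configuration. Both levels are run on one set of geometries, from B3LYP-D3(BJ)/def2-SVP; reaction energies are differences between the separate, relaxed molecules of the two sides; the comparison is of electronic energies in the gas phase. This step's reaction energy is -9.3 kcal/mol at B3LYP-D3(BJ)/def2-SVP and -4.4 kcal/mol at B3LYP-D3(BJ)/def2-TZVP: the reaction energy shifts by +4.9 kcal/mol. Within the class, over 284 counted steps, the median shift is +4.0 kcal/mol, with eight of ten between +3.4 kcal/mol and +4.7 kcal/mol; this step is among those counted and lies over that span. Given a further step of the class, add 4.0 kcal/mol to the value at B3LYP-D3(BJ)/def2-SVP, and the result estimates that step's reaction energy at B3LYP-D3(BJ)/def2-TZVP, allowing 0.7 kcal/mol, as far as that span reaches from the median; the margin tells how well the one level can stand in for the other in this class, not how accurate either is. This step by the rule: -9.3 kcal/mol plus 4.0 kcal/mol comes to -5.3 kcal/mol; the value computed at B3LYP-D3(BJ)/def2-TZVP is -4.4 kcal/mol, a gap of 0.9 kcal/mol, outside the margin; taken over unchanged, the value at B3LYP-D3(BJ)/def2-SVP would lie 4.9 kcal/mol from the one at B3LYP-D3(BJ)/def2-TZVP.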